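`[CH:9]#[N+:6][O-:3].CC(C)C(=O)[CH:4]=[CH2:5]`

On C9 of the nitrile oxide sits a hydrogen atom in `[CH:9]#[N+:6][O-:3]` and a chlorine atom in `[O-:3][N+:6]#[C:9]Cl`. The partner in both cases is `[CH2:5]=[CH:4]C(=O)C(C)C`, where C4 carries the carbonyl group and C5 is the methylene end. The varied group stands directly on a reacting atom, one that gains a bond: C9-C5 forms. O3-C4 forms as well, and the ring closes over five atoms: C4, O3, N6, C9, C5.

The forecaster reasoned that the carbonyl group would pull density out of the double bond. It expected the productive interaction to run from the filled orbitals of the dipole into the empty orbital of the alkene. It reasoned that chlorine would pull those filled orbitals down and weaken that interaction. The forecaster argued, mistakenly, that chlorine would also stiffen the bending at C9, when in fact chlorine makes that bending easier. It expected the hydrogen member to have less distortion to pay and a slightly better electronic match. The forecaster concluded that the hydrogen member would have the lower barrier. It thought that the two electronic roles of chlorine would partly cancel, and it guessed the gap with that in mind.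

Energies are given in electronic energy at ωB97M-V/def2-TZVP//B3LYP-D3(BJ)/def2-SVP in the gas phase, unless something else is named, and a barrier is counted from the separated molecules. Now the two barriers. The blind forecast that the hydrogen member would have the lower barrier does not hold: the barrier in electronic energy above the separated molecules at ωB97M-V/def2-TZVP//B3LYP-D3(BJ)/def2-SVP in the gas phase for the chloro member, 4.8 kcal/mol, is lower than that for the hydrogen member, 9.9 kcal/mol. The blind forecast of 2.0 kcal/mol for the gap by which the hydrogen member would lie below the other, both barriers taken in electronic energy above the separated molecules at ωB97M-V/def2-TZVP//B3LYP-D3(BJ)/def2-SVP in the gas phase, came out 7.1 kcal/mol too large. Going from hydrogen to chlorine on C9, the barrier in electronic energy above the separated molecules at ωB97M-V/def2-TZVP//B3LYP-D3(BJ)/def2-SVP in the gas phase of the chloro member lies 5.1 kcal/mol below that of the hydrogen member.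

On to the transition states. At each one the reacting atoms form a ring of five atoms, with the enone s-cis. Bond orders are Wiberg bond orders in the IAO basis, at B3LYP-D3(BJ)/def2-SVP. The bond to ask about is the one on the atom that carries the group, C9-C5. The share of its change in bond order that C9-C5 has made at the transition state of the chloro member, 24%, is smaller than that at the transition state of the hydrogen member, 32%. As for position along the path, the transition state is early in both members.

Then the other new bond, O3-C4, and the balance between the two. The two members are about the same in the mean share of their change in bond order that the two forming bonds have made, the share of its change in bond order that O3-C4 has made and the synchronicity, all at the transition state.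

The step ends at the rings `CC(C)C(=O)[C@@H]1CC=NO1` and `CC(C)C(=O)[C@H]1CC(Cl)=NO1`. For the energy of that whole step, the reaction energy in electronic energy between the separate, relaxed molecules of the two sides at ωB97M-V/def2-TZVP//B3LYP-D3(BJ)/def2-SVP in the gas phase for the chloro member, -61.1 kcal/mol, is lower than that for the hydrogen member, -49.5 kcal/mol.

Finally the barriers once more: the barrier in electronic energy above the separated molecules at B3LYP-D3(BJ)/def2-SVP in the gas phase for the chloro member, -0.1 kcal/mol, is lower than that for the hydrogen member, 5.0 kcal/mol.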